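Hang a group on the end of a diene: how much does that move the barrier for adding an aldehyde across it?

Take one member as drawn: `CS/[CH:3]=[CH:5]/[CH:7]=[CH2:4].CC(=O)OC[CH:9]=[O:1]>>CS[C@@H:3]1[CH:5]=[CH:7][CH2:4][O:1][C@@H:9]1COC(C)=O`. The aldehyde `CC(=O)OC[CH:9]=[O:1]` is the partner in all five members, and its carbonyl is the part that reacts. In every member two bonds form, C3-C9 and C4-O1, and the reacting atoms form a ring of six atoms at the transition state. On the way, C9-O1 drops to a single bond, C3-C5 and C7-C4 each drop to a single bond, and C5-C7 rises to a double bond. The product is a six-membered ring holding one oxygen, with the acetoxymethyl group on C9.

What changes sits on C3, the diene carbon that takes the new bond to C9. The hydrogen member starts from plain `C=CC=C`, where C3 is a methylene end. The fluoro, chloro and bromo members, `[CH2:4]=[CH:7]/[CH:5]=[CH:3]/F`, `[CH2:4]=[CH:7]/[CH:5]=[CH:3]/Cl` and `[CH2:4]=[CH:7]/[CH:5]=[CH:3]/Br`, carry a halogen atom on C3, and the methylthio member, `[CH2:4]=[CH:7]/[CH:5]=[CH:3]/SC`, carries sulfur there. C4, the end that takes the oxygen, is a methylene end in all five. In the four products that bear a group, it stands on the ring carbon next to C9.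

That leaves three kinds of C3 as drawn, and a few plain questions. How high is each climb? Does the reaction energy move along with it? And what do the two new bonds look like at the transition state?

The setting, unless another is named: electronic energy, ωB97M-V/def2-TZVP//B3LYP-D3(BJ)/def2-SVP, the gas phase, with a barrier measured from the separated molecules.

For the five members, in rising order of the barrier in electronic energy above the separated molecules at ωB97M-V/def2-TZVP//B3LYP-D3(BJ)/def2-SVP in the gas phase: the bromo member, 23.5 kcal/mol, and the hydrogen member, 23.5 kcal/mol, and the chloro member, 23.8 kcal/mol, and the fluoro member, 24.1 kcal/mol, and the methylthio member, 24.1 kcal/mol, about the same. Across the members the calculation finds a range of 0.6 kcal/mol between the lowest and the highest value of the barrier in electronic energy above the separated molecules at ωB97M-V/def2-TZVP//B3LYP-D3(BJ)/def2-SVP in the gas phase in the series.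

Now the finished rings. They stand, in rising order of the reaction energy in electronic energy between the separate, relaxed molecules of the two sides at ωB97M-V/def2-TZVP//B3LYP-D3(BJ)/def2-SVP in the gas phase: the bromo member, -29.8 kcal/mol; the chloro member, -28.7 kcal/mol, and the methylthio member, -28.6 kcal/mol, and the fluoro member, -28.4 kcal/mol, and the hydrogen member, -27.8 kcal/mol, about the same.

Then the geometry, and where on the path the saddle point lies. The transition state is central in all five members. The bond to the oxygen at the transition state runs, in rising order of the length of C4-O1 at the transition state: the methylthio member, 1.93 Å; the bromo member, 1.99 Å, and the chloro member, 1.99 Å, about the same; the fluoro member, 2.03 Å, and the hydrogen member, 2.06 Å, about the same. The optimised structures show 2.08 Å for C3-C9 and 1.93 Å for C4-O1 at the transition state of the methylthio member, and 2.04 Å for C3-C9 and 2.06 Å for C4-O1 at the transition state of the hydrogen member.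

How far have the two new bonds come, and how evenly? By bond order is meant the Wiberg bond order in the IAO basis, at B3LYP-D3(BJ)/def2-SVP. On average the two forming bonds stand at 45% of their change in bond order at the transition state of the methylthio member, and on average the two forming bonds stand at 41% of their change in bond order at the transition state of the hydrogen member. The evenness of the two bonds comes out as a synchronicity of 0.96 at the transition state of the methylthio member and a synchronicity of 0.85 at the transition state of the hydrogen member. For the fluoro, chloro and bromo members in turn, the calculation has a synchronicity of 0.89 at the transition state of the fluoro member, a synchronicity of 0.92 at the transition state of the chloro member and a synchronicity of 0.93 at the transition state of the bromo member.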